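How close can someone get to the barrier and the transition state of this step from the structures alone?

Start with what the forecaster could see and what it could not. It had the two structures, the bonds that change, the level and the medium, and it had no number of the calculation: no energy, no length, no bond order. The step as drawn is `C1CC[CH:8]=[N+:7]([O-:5])C1.C[C:3]#[C:9]CO>>C[C:3]1=[C:9](CO)[O:5][N:7]2CCCC[C@H:8]21`. As drawn, from left to right, this step is a 1,3-dipolar cycloaddition of a nitrone to an alkyne. Partner A is `[O-:5][N+:7]1=[CH:8]CCCC1`, which bears O5, N7 and C8, and partner B is `C[C:3]#[C:9]CO`, which bears C3 and C9.

Read the drawing first. Partner A is a six-membered ring with N7 in it; N7 carries O5 and is double-bonded to C8, which bears one hydrogen. Partner B is a short chain with a triple bond between C3 and C9, a methyl group on C3 and a hydroxymethyl group on C9. Two bonds form, C8-C3 and O5-C9. C8-N7 drops to a single bond, and the triple bond between C3 and C9 becomes a double bond. In the product O5, N7, C8, C3 and C9 make a five-membered ring that shares N7 and C8 with the six-membered ring.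

The forecaster judged the methyl and hydroxymethyl groups to be weakly donating. It reasoned that the triple bond would be neither strongly activated nor deactivated, and it expected a barrier to match. It reasoned that C8 would be the more polarizable terminus and mistook it for the more nucleophilic one, which in a nitrone is the oxygen, and it expected C8-C3 to be the shorter of the two forming bonds at the transition state. The forecaster thought that the hydroxymethyl group near O5 would lengthen O5-C9 slightly further. It expected both bonds to stay beyond bonding length, since the carbons of the triple bond would have to bend out of line. It pictured a transition state sitting centrally between the two ends of the path.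

Now the calculation, taking the geometry first. The optimised structure is a saddle point with a single imaginary frequency of 401i cm-1, and along the path the bonds change in one stage. On the carbon side it has C8-C3 measuring 2.13 Å at the transition state. The forecast of 2.22 Å for C8-C3 is 0.09 Å longer than the calculated value and counts as a hit. On the oxygen side it has O5-C9 measuring 2.11 Å. The forecast of 2.30 Å for O5-C9 is 0.19 Å longer than the calculated value. For comparison, the calculation has C8-C3 measuring 1.52 Å at the product end of the path and O5-C9 measuring 1.38 Å.

A yardstick comes next: by bond order is meant the Wiberg bond order in the IAO basis, by charge the IAO charge, at B3LYP-D3(BJ)/def2-SVP. The two new contacts carry a bond order of 0.39 for C8-C3 at the transition state and a bond order of 0.33 for O5-C9. The bonds present from the start stand at a bond order of 1.34 for C8-N7, a bond order of 2.37 for C3-C9 and a bond order of 1.18 for O5-N7. The charges on the ring atoms can be followed as well. O5 goes from a charge of -0.52 e on O5 at the reactant end of the path to a charge of -0.45 e on O5 at the transition state, and C9 goes from a charge of -0.08 e on C9 at the reactant end of the path to a charge of -0.01 e on C9 at the transition state. C8 goes from a charge of -0.07 e on C8 at the reactant end of the path to a charge of -0.03 e on C8 at the transition state, and C3 goes from a charge of -0.07 e on C3 at the reactant end of the path to a charge of -0.11 e on C3 at the transition state. C8-C3 stands at 40% of its change in bond order, and O5-C9 stands at 32% of its change in bond order. The two forming bonds have made 36% of their change in bond order on average. The blind forecast that the transition state would be central does not hold: the saddle point is early.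

Turning to the energies, here the level is ωB97M-V/def2-TZVP//B3LYP-D3(BJ)/def2-SVP in the gas phase, energies are told in electronic energy and a barrier is measured from the complex of the two partners, save where something else is named. Across the whole step the calculation has a -35.1 kcal/mol reaction energy at ωB97M-V/def2-TZVP//B3LYP-D3(BJ)/def2-SVP in the gas phase, in electronic energy, between the minima at the two ends of the path. The frontier orbitals of the two partners are the next thing to look at. Partner A has the HOMO of partner A at -5.6 eV at B3LYP-D3(BJ)/def2-SVP and the LUMO of partner A at -0.4 eV at B3LYP-D3(BJ)/def2-SVP. Partner B has the HOMO of partner B at -7.0 eV at B3LYP-D3(BJ)/def2-SVP and the LUMO of partner B at 0.7 eV at B3LYP-D3(BJ)/def2-SVP. That gives a gap of 6.3 eV from the HOMO of partner A to the LUMO of partner B at B3LYP-D3(BJ)/def2-SVP and a gap of 6.5 eV from the HOMO of partner B to the LUMO of partner A at B3LYP-D3(BJ)/def2-SVP.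

Each partner must also bend into its saddle-point shape. The electronic distortion energy of partner A at B3LYP-D3(BJ)/def2-SVP in the gas phase, 17.0 kcal/mol, is larger than that of partner B, 15.2 kcal/mol. Against that cost stands an electronic interaction energy of -28.1 kcal/mol between the two distorted partners at the transition state at B3LYP-D3(BJ)/def2-SVP in the gas phase. The 17.0 kcal/mol of electronic energy to distort partner A, the 15.2 kcal/mol of electronic energy to distort partner B and the electronic interaction energy of -28.1 kcal/mol between them add up to the barrier of 4.1 kcal/mol in electronic energy above the separated molecules at B3LYP-D3(BJ)/def2-SVP in the gas phase. Two starting points now stand side by side, a 4.1 kcal/mol barrier at B3LYP-D3(BJ)/def2-SVP in the gas phase, in electronic energy, above the separated molecules and a 22.3 kcal/mol barrier at B3LYP-D3(BJ)/def2-SVP in the gas phase, in electronic energy, above the complex of the two partners. One caution: in a basis of this size each partner borrows the other's basis functions once the two are close, which lowers the complex and the transition state by a few kcal/mol against the separated molecules (basis-set superposition). A continuum medium can be added to the picture. The barrier, counted from the separated molecules, rises by 3.5 kcal/mol on the way from the gas phase into the SMD (solvation model based on density) continuum model of toluene, at B3LYP-D3(BJ)/def2-SVP, in electronic energy. The barrier, counted from the separated molecules, rises by 5.2 kcal/mol on the way from the gas phase into the SMD (solvation model based on density) continuum model of acetonitrile, at B3LYP-D3(BJ)/def2-SVP, in electronic energy. With the saddle point and the minima on both sides kept as optimised at B3LYP-D3(BJ)/def2-SVP, the barrier in electronic energy above the complex of the two partners in the gas phase comes to 22.3 kcal/mol at B3LYP-D3(BJ)/def2-SVP, 22.7 kcal/mol at M06-2X/6-31G(d), 21.5 kcal/mol at PBE0-D3(BJ)/def2-TZVP, 25.1 kcal/mol at ωB97X-D/6-311+G(d,p) and 23.8 kcal/mol at ωB97M-V/def2-TZVP. The blind forecast of 17.0 kcal/mol for the barrier in electronic energy above the complex of the two partners at ωB97M-V/def2-TZVP//B3LYP-D3(BJ)/def2-SVP in the gas phase lies 6.8 kcal/mol under the calculated value.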